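What lay before the forecaster was the drawn reaction, the list of bonds that change, the level and the medium. Every number of the calculation stayed hidden from it. The reaction as drawn is `C/[N:7]=[CH:8]/[CH:4]=[C:3](/c1ccc(Cl)cc1)[CH3:1]>>C[NH:7]/[CH:8]=[CH:4]\[C:3](c1ccc(Cl)cc1)=[CH2:1]`.

The step drawn here, read from left to right, is a [1,5] sigmatropic shift of hydrogen from a methyl group, cis to the imine carbon and facing the lone pair of nitrogen, to the nitrogen of a 1-azadiene, giving a dienamine.

What do the structures demand? H1 sits on the methyl carbon C1 and has to reach the imine nitrogen N7. The chain between these two atoms runs C1, C3, C4, C8, N7. So H1-C1 breaks and H1-N7 forms in the same step. Along the chain, C8-N7 drops to a single bond and C4-C8 rises to a double bond. C3-C4 drops to a single bond and C1-C3 rises to a double bond. The chlorine-bearing aryl ring stays on C3, and a second methyl group stays on N7.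

How high should the climb be? The forecaster reasoned that a strong carbon-hydrogen bond would have to break. It argued that the nitrogen terminus should ease the step, since its lone pair and electronegativity would stabilise the hydrogen in transit. It expected the forming nitrogen-hydrogen bond to be strong as well. The forecaster judged that the aryl group should help the delocalised transition state only slightly, and that the chlorine should be too remote to matter. From these considerations it settled on one figure for the barrier.

What should the saddle point look like? The forecaster expected the product to lie close in energy to the reactant. It reasoned that the hydrogen transfer should therefore be roughly symmetric, with H1 near the midpoint. The forecaster guessed a stretched length for H1-C1 and a length for the forming H1-N7. Such a structure would count as a central transition state.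

Now the height of the climb. The setting, unless another is named: electronic energy, ωB97M-V/def2-TZVP//B3LYP-D3(BJ)/def2-SVP, the gas phase, with a barrier measured from the reactant at its lowest located minimum. In the calculation, keeping the structures of the saddle point and of the minima on both sides as B3LYP-D3(BJ)/def2-SVP gave them, the barrier in electronic energy above the reactant at its lowest located minimum in the gas phase is 25.2 kcal/mol at B3LYP-D3(BJ)/def2-SVP, 23.2 kcal/mol at PBE0-D3(BJ)/def2-SVP, 28.3 kcal/mol at ωB97X-D/6-311+G(d,p), 26.2 kcal/mol at ωB97X-D/def2-SVP and 29.3 kcal/mol at ωB97M-V/def2-TZVP. The blind forecast of 35.0 kcal/mol for the barrier in electronic energy above the reactant at its lowest located minimum at ωB97M-V/def2-TZVP//B3LYP-D3(BJ)/def2-SVP in the gas phase came out 5.7 kcal/mol too high.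

Where does the product end up? The optimised structures give a 4.1 kcal/mol reaction energy at ωB97M-V/def2-TZVP//B3LYP-D3(BJ)/def2-SVP in the gas phase, in electronic energy, between the reactant and the product, each at its lowest located minimum.

What lengths do the two bonds to H1 take? On the carbon side, the path opens with H1-C1 at 1.10 Å at the reactant end of the path, and the saddle point has H1-C1 at 1.41 Å at the transition state. The forecast of 1.40 Å for H1-C1 came out 0.01 Å too short, which counts as a hit.

On the nitrogen side, the path closes with H1-N7 at 1.02 Å at the product end of the path, and the saddle point has H1-N7 at 1.31 Å at the transition state. The forecast of 1.33 Å for H1-N7 came out 0.02 Å too long, which counts as a hit.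

How far have the bonds come at the saddle point? Bond orders are Wiberg bond orders in the IAO basis and charges are IAO charges, at B3LYP-D3(BJ)/def2-SVP. The two bonds to H1 carry a bond order of 0.44 for H1-C1 at the transition state and a bond order of 0.45 for H1-N7. At the carbon end of the chain stand a bond order of 1.31 for C1-C3 and a bond order of 1.42 for C3-C4. Toward the nitrogen come a bond order of 1.34 for C4-C8 and a bond order of 1.54 for C8-N7. H1-C1 stands at 53% of its change in bond order, and H1-N7 stands at 50% of its change in bond order. On average the two forming and breaking bonds stand at 52% of their change in bond order, with a synchronicity of 0.96 at the transition state. The path has a single stage. The blind forecast that the transition state would be central holds: the saddle point is central.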